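Let us put the reaction on the board, the fluoro member here: `CO[c:6]1o[cH:1][cH:4][cH:3]1.FC[CH:8]=[O:9]>>CO[C@:6]12O[C@H:1]([CH:4]=[CH:3]1)[O:9][C@@H:8]2CF`. On the left stands `CO[c:6]1[cH:3][cH:4][cH:1]o1`, a furan with a methoxy group on C6. C6 is one of the two ring carbons bonded to the ring oxygen; C1, the other, bears a hydrogen. Beside it stands the aldehyde `[O:9]=[CH:8]CF`, with a fluorine on the carbon next to the carbonyl carbon C8. The second member keeps the furan and swaps the aldehyde for `[O:9]=[CH:8]Cc1ccc(F)cc1`, where a 4-fluorophenyl group stands on that same carbon. So the one change sits next to C8, an atom that gains a bond. Two bonds form, C6-C8 and C1-O9. C8-O9 drops to a single bond, C3-C4 rises to a double bond, and C6-C3 and C4-C1 each drop to a single bond.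

What should the change do to the barrier? The forecaster reasoned that donation from the furan into the carbonyl would control the step. It reasoned that the electrophilicity of the carbonyl would then be the decisive variable. A fluorine next to C8 should withdraw strongly through the bonds, and it should make C8 markedly more electrophilic. The forecaster judged that the aryl group would be neither a good acceptor nor a good donor through the saturated linker. The para fluorine was expected to change that very little. The forecaster concluded that the electronic activation by fluorine would dominate. The forecaster expected the fluoro member to have the lower barrier, and it guessed a size for the gap.

Now the energies. Unless the sentence names something else, read every energy as electronic energy at ωB97M-V/def2-TZVP on geometries from B3LYP-D3(BJ)/def2-SVP in the gas phase and every barrier as measured from the separated molecules. On the ordering of the pair, the blind forecast that the fluoro member would have the lower barrier holds: the barrier in electronic energy above the separated molecules at ωB97M-V/def2-TZVP//B3LYP-D3(BJ)/def2-SVP in the gas phase for the 4-fluorophenyl member, 23.7 kcal/mol, is higher than that for the fluoro member, 22.0 kcal/mol. The blind forecast of 2.0 kcal/mol for the gap by which the fluoro member would lie below the other, both barriers taken in electronic energy above the separated molecules at ωB97M-V/def2-TZVP//B3LYP-D3(BJ)/def2-SVP in the gas phase, came out 0.3 kcal/mol too large, which counts as a hit. In the calculation, the barrier in electronic energy above the separated molecules at ωB97M-V/def2-TZVP//B3LYP-D3(BJ)/def2-SVP in the gas phase of the 4-fluorophenyl member lies 1.7 kcal/mol above that of the fluoro member.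

Let us walk over to the other side of the board and look at the two transition states. In each member the reacting atoms form a ring of six atoms, endo in shape. The changed group stands next to C8. Our question goes to the new bond C6-C8, then to C1-O9 on the carbonyl oxygen. The bond orders are of Wiberg's kind, in the IAO basis, at B3LYP-D3(BJ)/def2-SVP. Setting the two members side by side at these two bonds, the two members are about the same in the C6-C8 distance, the C1-O9 distance, the share of its change in bond order that C6-C8 has made and the share of its change in bond order that C1-O9 has made, all at the transition state. And the position along the path? The transition state is central in both members.

Where does the step end, once both new bonds stand? The reaction energy in electronic energy between the separate, relaxed molecules of the two sides at ωB97M-V/def2-TZVP//B3LYP-D3(BJ)/def2-SVP in the gas phase for the fluoro member, -2.8 kcal/mol, and that for the 4-fluorophenyl member, -2.1 kcal/mol, are about the same. One more pair of barriers closes the board: the barrier in electronic energy above the separated molecules at B3LYP-D3(BJ)/def2-SVP in the gas phase for the fluoro member, 18.7 kcal/mol, is lower than that for the 4-fluorophenyl member, 21.0 kcal/mol.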